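`C=[C:8]1O[N:5]1[C:4](N)=[O:7]`

A methylene group is double-bonded to C8, and an amino group sits on C4, which also carries the carbonyl oxygen O7: `C=[C:8]1O[N:5]1[C:4](N)=[O:7]>>C=[C:8]1O[N:5]=[C:4](N)[O:7]1`. In this step a carbon-oxygen bond forms, a carbon-nitrogen bond breaks, a carbon-nitrogen single bond becomes a double bond and a carbon-oxygen double bond becomes a single bond; the steps of its class, steps that start from one molecule, taken from two public data sets and computed anew, all share this pattern of bonds between the same elements. Membership goes by the changing bonds and by which of them share an atom, not by what else the molecule bears; the largest member has 10 non-hydrogen atoms. The reactant is built on a three-membered ring of C8, N5 and an unlabelled oxygen. C8 is at once a ring atom and the inner end of the exocyclic double bond. N5 bears the ring oxygen, C8 and, outside the ring, the carbamoyl group through C4, and it carries no hydrogen. Along the chain through C4 and N5, O7 stands three bonds from C8, and these two atoms become bonded in the step. C8-O7 forms and N5-C8 breaks, and the three-membered ring opens. N5-C4 rises to a double bond and C4-O7 drops to a single bond. At the saddle point the reacting atoms C8, O7, C4 and N5 form a ring of four atoms. The product is a five-membered ring of C8, the unlabelled oxygen, N5, C4 and O7. In it C8 bears two oxygens, and C4 bears O7, the amino group and its double bond to N5. Barriers from the minimum at the reactant end of the path, in electronic energy, in the gas phase, on geometries optimised at B3LYP-D3(BJ)/def2-SVP. The barrier of this step: 42.7 kcal/mol at M06-2X/def2-TZVP; 39.8 kcal/mol at ωB97M-V/def2-TZVP; the move, -2.9 kcal/mol. The class's own record, 122 steps computed alike: a median move of -2.3 kcal/mol, eight of ten from -3.6 kcal/mol to -1.6 kcal/mol: this step lies inside that span. For a next step computed alike expect the barrier at ωB97M-V/def2-TZVP within 1.3 kcal/mol of its barrier at M06-2X/def2-TZVP plus the class's median: the sum lay that near in eight of ten or more of the steps counted. If nothing is added, this step's barrier at M06-2X/def2-TZVP is 2.9 kcal/mol off the one at ωB97M-V/def2-TZVP; with the median added the sum reads 40.4 kcal/mol and misses by 0.6 kcal/mol: within the allowance. This step is one of the 122 steps counted.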